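Start with the drawing: `C/[N:8]=[N+:6](\C)[N-:9]C(=O)C(F)(F)F.C[CH:2]=[CH2:5]>>C[N:8]1[N:6](C)[N:9](C(=O)C(F)(F)F)[C@@H:2](C)[CH2:5]1`. The three nitrogens N8, N6 and N9 form a chain, with a methyl group on N8 and another on N6, and the trifluoroacetyl group sits on N9. Propene brings C2, which carries its methyl group, and the methylene end C5. Two bonds form, N8-C5 and N9-C2, and they close a ring of three nitrogens and two carbons, `C[C@H:2]1[CH2:5][N:8](C)[N:6](C)[N:9]1C(=O)C(F)(F)F`. The second reaction uses `C/[N:8]=[N+:6](\C)[N-:9]C(C)C` with the same propene and ends in `CC(C)[N:9]1[C@@H:2](C)[CH2:5][N:8](C)[N:6]1C`. The one change is the group on N9, now isopropyl. That group stands directly on an atom that gains a bond.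

The forecaster pictured the filled orbital of the dipole feeding the empty orbital of propene. It reasoned that the isopropyl group would leave the negative charge on N9 and give a dipole eager to close the ring. The trifluoroacetyl group should pull the electron pair of N9 toward its carbonyl, and the trifluoromethyl group should add to that pull. The forecaster expected that reactant to be stabilized and expected N9 to be a weaker nucleophile. It concluded that the isopropyl member would have the clearly lower barrier.

Energies are given in electronic energy at ωB97M-V/def2-TZVP//B3LYP-D3(BJ)/def2-SVP in the gas phase and a barrier is counted from the separated molecules, unless something else is named. On the direction of the effect, the blind forecast that the isopropyl member would have the lower barrier does not hold: the barrier in electronic energy above the separated molecules at ωB97M-V/def2-TZVP//B3LYP-D3(BJ)/def2-SVP in the gas phase for the trifluoroacetyl member, 12.1 kcal/mol, is lower than that for the isopropyl member, 18.7 kcal/mol. The blind forecast of 4.0 kcal/mol for the gap by which the isopropyl member would lie below the other, both barriers taken in electronic energy above the separated molecules at ωB97M-V/def2-TZVP//B3LYP-D3(BJ)/def2-SVP in the gas phase, came out 10.6 kcal/mol too large. Between the two members, the barrier in electronic energy above the separated molecules at ωB97M-V/def2-TZVP//B3LYP-D3(BJ)/def2-SVP in the gas phase of the isopropyl member lies 6.6 kcal/mol above that of the trifluoroacetyl member. For comparison, the barrier in electronic energy above the separated molecules at B3LYP-D3(BJ)/def2-SVP in the gas phase for the isopropyl member, 14.1 kcal/mol, is higher than that for the trifluoroacetyl member, 5.0 kcal/mol.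

Now to the transition states. Both are endo, with five reacting atoms in the ring. Charges are IAO charges and bond orders are Wiberg bond orders in the IAO basis, at B3LYP-D3(BJ)/def2-SVP. The changed group sits on N9. The bond to ask about next is N9-C2. The share of its change in bond order that N9-C2 has made at the transition state of the isopropyl member, 41%, is larger than that at the transition state of the trifluoroacetyl member, 35%. For the isopropyl member alone, at the transition state of the isopropyl member, N8-C5 and N9-C2 are about equally far along. Turning to N8-C5 and to the atoms N9 and C5, the two members are about the same in the share of its change in bond order that N8-C5 has made, the charge on N9 and the charge on C5, all at the transition state. At C2, the carbon that takes up N9, the charge on C2 at the transition state of the isopropyl member, -0.12 e, is more negative than that at the transition state of the trifluoroacetyl member, -0.08 e.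

Where the step ends is the next question. The reaction energy in electronic energy between the separate, relaxed molecules of the two sides at ωB97M-V/def2-TZVP//B3LYP-D3(BJ)/def2-SVP in the gas phase for the trifluoroacetyl member, -50.6 kcal/mol, is lower than that for the isopropyl member, -36.6 kcal/mol.

There remains N8, at the other end of the chain from the group that was changed. The charge on N8 at the transition state of the trifluoroacetyl member, -0.19 e, is more positive than that at the transition state of the isopropyl member, -0.24 e. Does the charge on N8 at the transition state go along with the barrier in this pair? In this pair the lower barrier in electronic energy above the separated molecules at ωB97M-V/def2-TZVP//B3LYP-D3(BJ)/def2-SVP in the gas phase goes with the less negative charge on N8 at the transition state.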